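`C[C:4]([CH:3]=[CH2:6])=[CH2:9].c1csc([CH:8]=[O:1])c1`

One position varies in this series, the group on C4 of the diene, and six groups are tried there: methyl, bromo, cyano, formyl, fluoro and chloro. The dienes are `C=CC(=C)C`, `C=CC(=C)Br`, `C=CC(=C)C#N`, `C=CC(=C)C=O`, `C=CC(=C)F` and `C=CC(=C)Cl`, and each meets the same aldehyde, `O=Cc1cccs1`.

What has to be known before anything else is which bonds are at stake. The reaction of the methyl member, drawn with labels, is `C[C:4]([CH:3]=[CH2:6])=[CH2:9].c1csc([CH:8]=[O:1])c1>>C[C:4]1=[CH:3][CH2:6][C@H:8](c2cccs2)[O:1][CH2:9]1`, and the other five carry the same labels on the reacting atoms. In every member two bonds form, C6-C8 and C9-O1. C6 and C9 are the two methylene ends of the diene; C8 and O1 are the carbon and the oxygen of the aldehyde group, and C8 keeps its thiophene ring. C3-C4 rises to a double bond, C6-C3 drops to a single bond, C4-C9 drops to a single bond, and C8-O1 drops to a single bond. The drawn product has a six-membered ring made of C4, C3, C6, C8, O1 and C9, with one oxygen in it and the varied group still on C4. At the transition state, too, the reacting atoms form a ring of six atoms.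

Where, then, does the variation sit? C4 is an end of neither new bond. It is bonded directly to C9, while C6 is reached from C4 through C3. Two groupings can be read off the drawings. The bromo, fluoro and chloro members have a halogen atom on C4, and the methyl, cyano and formyl members have a carbon there. Among those three, the cyano and formyl groups carry a multiple bond on that carbon, to nitrogen and to oxygen, and the methyl group carries none. Does any computed quantity divide the members along these lines? That stays open until the numbers are in.

A barrier means nothing until it is clear what it is counted from. What follows is electronic energy at ωB97M-V/def2-TZVP on geometries from B3LYP-D3(BJ)/def2-SVP in the gas phase wherever nothing else is named, with each barrier counted from the separated molecules. The members are compared by their exo transition states, and the endo ones are left out. How high, then, is each barrier? As the calculation has it, in rising order of the barrier in electronic energy above the separated molecules at ωB97M-V/def2-TZVP//B3LYP-D3(BJ)/def2-SVP in the gas phase: the formyl member, 24.9 kcal/mol; the cyano member, 27.6 kcal/mol; the bromo member, 29.6 kcal/mol, and the chloro member, 30.1 kcal/mol, and the methyl member, 30.1 kcal/mol, about the same; the fluoro member, 32.2 kcal/mol. Those values span a range of 7.3 kcal/mol between the lowest and the highest value of the barrier in electronic energy above the separated molecules at ωB97M-V/def2-TZVP//B3LYP-D3(BJ)/def2-SVP in the gas phase in the series.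

A ranking of six numbers is easily over-read, and a careful reader takes the candidates for a companion quantity one at a time. Start with the energy of the whole reaction. In rising order of the reaction energy in electronic energy between the separate, relaxed molecules of the two sides at ωB97M-V/def2-TZVP//B3LYP-D3(BJ)/def2-SVP in the gas phase: the formyl member, -26.6 kcal/mol; the bromo member, -24.0 kcal/mol, and the chloro member, -23.6 kcal/mol, and the cyano member, -23.5 kcal/mol, and the methyl member, -23.4 kcal/mol, about the same; the fluoro member, -21.4 kcal/mol. Does the reaction energy go along with the barrier here?

Among the six members, in every pair that differs in both, the lower barrier in electronic energy above the separated molecules at ωB97M-V/def2-TZVP//B3LYP-D3(BJ)/def2-SVP in the gas phase goes with the lower reaction energy between the separate, relaxed molecules of the two sides; in three further pairs the barrier differs though the reaction energy does not.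

The next place to look is the transition state itself. Bonds caught halfway need a scale before anything can be quoted about them. Bond orders are Wiberg bond orders in the IAO basis, at B3LYP-D3(BJ)/def2-SVP. Does the saddle point stand near one end of the path in some members? In the calculation, the transition state is central in all six members. How far have the two forming bonds come on average? On average the two forming bonds stand at 43% of their change in bond order at the transition state of the methyl member, and on average the two forming bonds stand at 43% of their change in bond order at the transition state of the cyano member.

An average of two bonds can hide a gap between them. Each bond needs its own count. Take C6-C8 by itself, the new carbon-carbon bond. In rising order of the share of its change in bond order that C6-C8 has made at the transition state: the cyano member, 30%, and the formyl member, 31%, about the same; the bromo member, 40%, and the chloro member, 41%, and the methyl member, 42%, and the fluoro member, 43%, about the same. Does this share of C6-C8 go along with the barrier?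

Among the six members, in every pair that differs in both, the lower barrier in electronic energy above the separated molecules at ωB97M-V/def2-TZVP//B3LYP-D3(BJ)/def2-SVP in the gas phase goes with the smaller share of its change in bond order that C6-C8 has made at the transition state; in four further pairs the barrier differs though that share does not.

C9-O1 is the other new bond, and its carbon end is the neighbour of C4. In rising order of the share of its change in bond order that C9-O1 has made at the transition state: the methyl member, 44%, and the fluoro member, 46%, and the bromo member, 47%, and the chloro member, 47%, about the same; the cyano member, 55%, and the formyl member, 57%, about the same.

A share of a bond order is a derived figure. A sceptic wants the same bond in a second measure as well, the plain distance between its two atoms. What is that distance in each optimised structure? The members with a halogen atom on C4 have a C9-O1 distance of 1.91 Å at the transition state of the fluoro member, a C9-O1 distance of 1.89 Å at the transition state of the chloro member and a C9-O1 distance of 1.88 Å at the transition state of the bromo member. The members with a carbon on C4 have a C9-O1 distance of 1.93 Å at the transition state of the methyl member, a C9-O1 distance of 1.77 Å at the transition state of the cyano member and a C9-O1 distance of 1.76 Å at the transition state of the formyl member. Does this distance go along with the barrier?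

Among the six members, in every pair that differs in both, the lower barrier in electronic energy above the separated molecules at ωB97M-V/def2-TZVP//B3LYP-D3(BJ)/def2-SVP in the gas phase goes with the shorter C9-O1 distance at the transition state; in four further pairs the barrier differs though that distance does not.

The last quantity is how evenly the two new bonds change, and it needs one figure per member. For the members with a halogen atom on C4, the calculation arrives at a synchronicity of 0.97 at the transition state of the fluoro member, a synchronicity of 0.93 at the transition state of the chloro member and a synchronicity of 0.92 at the transition state of the bromo member. The members with a carbon on C4 come out with a synchronicity of 0.98 at the transition state of the methyl member, a synchronicity of 0.71 at the transition state of the cyano member and a synchronicity of 0.70 at the transition state of the formyl member.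

A single figure of that kind leaves one thing unnamed: which bond is in front, where there is a front at all. Which of the two new bonds has come further in the methyl and fluoro members? C9-O1 and C6-C8 are about equally far along at the transition state of the methyl member, and at the transition state of the fluoro member, C9-O1 and C6-C8 are about equally far along. And in the two members whose group on C4 carries a multiple bond? At the transition state of the cyano member, C9-O1 is further along than C6-C8, and at the transition state of the formyl member, C9-O1 is further along than C6-C8.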